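`COc1ccc([C:5]2=[CH:2][C@H:4]3[O:7][C:11](=O)[C@:9]2(Cl)[CH:3]=[CH:8]3)cc1>>O=[C:11]=[O:7].COc1ccc(-[c:5]2[c:9](Cl)[cH:3][cH:8][cH:4][cH:2]2)cc1`

`COc1ccc([C:5]2=[CH:2][C@@H:4]3[O:7][C:11](=O)[C@@:9]2(F)[CH:3]=[CH:8]3)cc1>>O=[C:11]=[O:7].COc1ccc(-[c:5]2[c:9](F)[cH:3][cH:8][cH:4][cH:2]2)cc1`

One class holds both reactions shown: taken from left to right as drawn, either one is a retro-Diels-Alder loss of carbon dioxide from the bicyclic adduct of a 2-pyrone and an alkyne.

The group on C9 is the change between the two structures: the chloro member carries chlorine there, the fluoro member fluorine. The left-hand side of each reaction holds one bicyclic molecule, with C4 and C9 as its bridgeheads; C5 and C2 form one bridge between them, C3 and C8 a second, and C11 and O7 a third. The right-hand side holds two molecules: carbon dioxide, made up of C11, O7 and the carbonyl oxygen on C11, and a biaryl in which a benzene ring is built from C5, C9, C3, C8, C4 and C2. The changes between the two sides are alike in both members. C9-C11 breaks and C4-O7 breaks; no pair of atoms unbonded on the left-hand side is bonded on the right-hand side. O7-C11 rises to a double bond. C9-C3, C9-C5, C8-C4 and C4-C2 gain double-bond character in the benzene ring, and C3-C8 and C5-C2, drawn double on the left-hand side, are bonds of that ring on the right-hand side. The halogen stands directly on C9, one of the atoms whose bonds change. On the left-hand side C9 is the bridgehead bonded to C11; on the right-hand side C9 is a ring carbon next to C5, which bears the methoxyphenyl group.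

For both members the reaction energy is taken between the separate, relaxed molecules of the two sides, right-hand side less left-hand side; lower means more negative or less positive, and a lower member is named only where the two differ by more than 1.0 kcal/mol; at neither level is a structure relaxed again: reactants and products stand as optimised at B3LYP-D3(BJ)/def2-SVP; the four reaction energies are electronic energies, computed for the gas phase.

The chloro member has a reaction energy of -51.1 kcal/mol at B3LYP-D3(BJ)/def2-SVP, the fluoro member one of -50.0 kcal/mol: the chloro member is lower in reaction energy by 1.1 kcal/mol.

At ωB97M-V/def2-TZVP the reaction energy of the chloro member is -47.3 kcal/mol and that of the fluoro member -46.5 kcal/mol: too close to call, the difference being 0.8 kcal/mol.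

Run the fluoro member's reaction forwards and the chloro member's backwards, on paper: the energy of that exchange is the fluoro member's reaction energy less the chloro member's.

The chloro member's reaction energy shifts by +3.8 kcal/mol between B3LYP-D3(BJ)/def2-SVP and ωB97M-V/def2-TZVP; the fluoro member's shifts by +3.5 kcal/mol; that takes the difference from +1.1 kcal/mol to +0.8 kcal/mol: a change of 0.3 kcal/mol.

For 326 pairs from 245 reactions of the class, signs aside, the median is 3.7 kcal/mol for a reaction energy's shift and 0.3 kcal/mol for a difference's change, and 0.6 kcal/mol bounds the change in eight pairs out of ten; for the 247 pairs that can be ranked at B3LYP-D3(BJ)/def2-SVP, the ranking at ωB97M-V/def2-TZVP is the same in 227, reversed in none and too close to call in 20; that count includes this pair.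

If a further pair from the class is to be judged, carry the difference at B3LYP-D3(BJ)/def2-SVP over unchanged; eight times out of ten the difference at ωB97M-V/def2-TZVP lies within 0.6 kcal/mol of that; in 227 of the 247 ranked pairs the lower member stays the same; one reaction energy alone shifts by 3.7 kcal/mol in the median, at least double the 0.3 kcal/mol of a difference; whether either level is right in itself, these counts do not say.

The rule, applied to this pair, misses by 0.3 kcal/mol, within the 0.6 kcal/mol allowed; and a ranking is possible at B3LYP-D3(BJ)/def2-SVP (the chloro member lower) but not at ωB97M-V/def2-TZVP.

How often such an estimate holds was counted on some computed cases of the class; for further cases it may hold less often.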